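Which bonds have to be made and broken in `CCO[C-:6]([CH:1]=[CH2:4])[N+:2]#[C:8]C>>CCO[C:6]1=[CH:1][CH2:4][C:8](C)=[N:2]1`? As drawn, from left to right, this step is a 1,5-electrocyclisation of a C-vinyl nitrile ylide. You need one new bond, C8-C4, and you lose none outright. What are you looking at on the left? The ylide is an open chain. C6 bears the formal negative charge and an ethoxy group, and it links the vinyl group, C1 with its methylene end C4, to N2, which bears the formal positive charge. Beyond N2 lies the nitrile carbon C8, which carries a methyl group. And on the right? The product is a neutral five-membered ring of four carbons and one nitrogen. What else differs in the drawing? C1-C4 drops to a single bond, C6-C1 rises to a double bond, and the triple bond at nitrogen becomes a double bond. In the ring, C4 is a methylene group between C1 and C8. The energies are electronic, in the gas phase; each reaction energy is taken between the reactant and the product, each at its lowest located minimum; the geometries come from B3LYP-D3(BJ)/def2-SVP and stay the same at both levels. For this step the calculation gives a reaction energy of -45.2 kcal/mol at B3LYP-D3(BJ)/def2-SVP and of -44.4 kcal/mol at B3LYP-D3(BJ)/def2-TZVP; that is a shift of +0.8 kcal/mol. In this class, with 99 steps counted, the same change of level shifts the reaction energy by +1.2 kcal/mol in the median, by +0.6 kcal/mol to +1.9 kcal/mol in eight of ten; among those counted, this step lies inside that span. Given a further step of the class, add 1.2 kcal/mol to its reaction energy at B3LYP-D3(BJ)/def2-SVP to estimate the one at B3LYP-D3(BJ)/def2-TZVP, with a margin of 0.7 kcal/mol (how far that span reaches from its median); the margin is on the shift between the two levels alone, not on how accurate either level is. For this step the rule yields -45.2 kcal/mol plus 1.2 kcal/mol, that is -44.0 kcal/mol; the calculation at B3LYP-D3(BJ)/def2-TZVP has -44.4 kcal/mol; the difference, 0.4 kcal/mol, is inside the margin. With the geometries unchanged, a better level, ωB97M-V/def2-TZVP, gives this step a reaction energy of -53.9 kcal/mol.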